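Here is the step we work through today, and I want you to read it from left to right: `Fc1ccc([C:4](=[O:9])[CH2:7][B:8]2OCCCO2)cc1>>Fc1ccc([C:4]([O:9][B:8]2OCCCO2)=[CH2:7])cc1`.

The forecaster's first thought on seeing it? The forecaster pictured the carbonyl oxygen O9 as a lone-pair donor leaning toward the boron acceptor B8 while the bond from B8 to C7 stretched.

The step drawn here, read from left to right, is a 1,3-shift of boron from carbon to oxygen in an alpha-boryl ketone.

Now read the drawing yourself. On the left, B8 is bonded to C7, C7 to the carbonyl carbon C4, and C4 to the fluorophenyl ring. On the right, B8 is bonded to O9, O9 is bonded to C4, and C4 carries a double bond to C7. So B8-O9 forms and B8-C7 breaks, while C7-C4 rises to a double bond and C4-O9 drops to a single bond. Boron keeps its two ring oxygens on both sides.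

How high should such a step climb? The forecaster reasoned that boron would have to bridge C7 and O9 in a tight geometry at some cost in energy. It argued that the gain of a stronger boron-oxygen bond would ease that cost. From these two weights the forecaster inferred a figure for the barrier.

And the lengths you would see at the saddle point? The forecaster expected the boron-carbon bond to be stretched past its normal length, and it expected the boron-oxygen bond to stay clearly longer than its final length. What shape should the transition state have? The forecaster reasoned that bond order would be passing from one bond to the other in even measure, and it concluded that the transition state should be central.

Now we open the calculation. It locates the saddle point with a single imaginary frequency of 366i cm-1. What moves in that mode? Of the stretching of the two forming and breaking bonds in the imaginary mode, B8-C7 makes up 77%.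

Take the boron-oxygen contact. The path finishes with B8-O9 at 1.37 Å at the product end of the path. At the saddle point the optimised structure has B8-O9 at 1.57 Å at the transition state. The forecast of 1.75 Å for B8-O9 proved 0.18 Å too long.

What about the bond that breaks? The path opens with B8-C7 at 1.58 Å at the reactant end of the path. The saddle point has B8-C7 at 1.82 Å at the transition state. The forecast of 2.05 Å for B8-C7 proved 0.23 Å too long.

Energies come next. Energies are given in free energy (low modes after Grimme, 1 M) at PBE0-D3(BJ)/def2-SVP//B3LYP-D3(BJ)/def2-SVP in the gas phase and a barrier is counted from the minimum at the reactant end of the path, unless something else is named. How do the two ends of the path compare? The step comes with a reaction energy of -7.9 kcal/mol between the minima at the two ends of the path, in free energy (low modes after Grimme, 1 M) at PBE0-D3(BJ)/def2-SVP//B3LYP-D3(BJ)/def2-SVP in the gas phase. Does a surrounding continuum shift the climb? The barrier, counted from the reactant at its lowest located minimum, moves by 0.5 kcal/mol on the way from the gas phase into the SMD (solvation model based on density) continuum model of acetonitrile, at B3LYP-D3(BJ)/def2-SVP, in electronic energy: the two values count as about the same. Next, the barrier, counted from the reactant at its lowest located minimum, moves by 0.4 kcal/mol on the way from the gas phase into the SMD (solvation model based on density) continuum model of toluene, at B3LYP-D3(BJ)/def2-SVP, in electronic energy: the two values count as about the same. And how high is the barrier itself? The barrier in free energy (low modes after Grimme, 1 M) above the minimum at the reactant end of the path in the gas phase, always with the saddle point and the minima on both sides as optimised at B3LYP-D3(BJ)/def2-SVP, comes to 25.2 kcal/mol at B3LYP-D3(BJ)/def2-SVP, 24.9 kcal/mol at M06-2X/6-311+G(d,p), 23.5 kcal/mol at M06-2X/def2-TZVP, 25.6 kcal/mol at ωB97X-D/def2-TZVP and 22.5 kcal/mol at PBE0-D3(BJ)/def2-SVP. The blind forecast of 22.0 kcal/mol for the barrier in free energy (low modes after Grimme, 1 M) above the minimum at the reactant end of the path at PBE0-D3(BJ)/def2-SVP//B3LYP-D3(BJ)/def2-SVP in the gas phase proved 0.5 kcal/mol too low, which counts as a hit.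

How far have the bonds come at the saddle point? Charges are IAO charges and bond orders are Wiberg bond orders in the IAO basis, at B3LYP-D3(BJ)/def2-SVP. The two bonds at boron show a bond order of 0.65 for B8-O9 at the transition state and a bond order of 0.60 for B8-C7. Around C4 the calculation has a bond order of 1.20 for C7-C4 and a bond order of 1.37 for C4-O9. B8-O9 has covered 61% of the way to its product bond order. In the same structure, B8-C7 has covered 36% of the way to its product bond order. At the transition state, B8-C7 is less advanced than B8-O9. By this measure, bond order passes from one bond to the other less evenly than the forecaster expected. On average the two forming and breaking bonds stand at 48% of their change in bond order at the transition state. The same geometry carries a synchronicity of 0.75 at the transition state. Where does that leave the saddle point on the path? The blind forecast that the transition state would be central holds: the saddle point is central.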